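`CC(C)C[C:8]1=[CH:4][CH2:3][C:7](=O)[O:2][CH2:5]1`

C3-C7 and C5-O2 are the two bonds that have to break in `CC(C)C[C:8]1=[CH:4][CH2:3][C:7](=O)[O:2][CH2:5]1>>CC(C)C[C:8]([CH:4]=[CH2:3])=[CH2:5].O=[C:7]=[O:2]`. The step drawn here, read from left to right, is a retro-hetero-Diels-Alder loss of carbon dioxide from a 3,6-dihydro-2-pyranone to a diene. The starting material, `CC(C)C[C:8]1=[CH:4][CH2:3][C:7](=O)[O:2][CH2:5]1`, is a six-membered ring with an ester group built into it and one carbon-carbon double bond. Its ring oxygen is O2, bonded to the carbonyl carbon C7 on one side and to the methylene carbon C5 on the other. C7 carries the carbonyl oxygen and is also bonded to a second methylene carbon, C3. C3 is bonded to C4, which carries one hydrogen and is double-bonded to C8. C8 is also bonded to C5 and carries an isobutyl group. The product side holds two molecules. One is `[CH2:3]=[CH:4][C:8](=[CH2:5])CC(C)C`, a diene with the carbon chain C3, C4, C8, C5: C3 and C5 are its two methylene ends, and the isobutyl group stands on its inner carbon C8. The other is `O=[C:7]=[O:2]`, made up of C7, O2 and the old carbonyl oxygen. C3-C4 rises to a double bond, C8-C5 rises to a double bond, and C4-C8 drops to a single bond. O2-C7 rises to a double bond. No pair of atoms that stood apart in the starting material ends up bonded. All energies are electronic energies in the gas phase; both levels are run on one set of geometries, from B3LYP-D3(BJ)/def2-SVP; a reaction energy is the difference between the separate, relaxed molecules of the two sides. This step's reaction energy is -0.7 kcal/mol at B3LYP/def2-SVP and 3.0 kcal/mol at B3LYP-D3(BJ)/def2-SVP; that is a shift of +3.7 kcal/mol; the reaction energy's sign turns between the two levels. For this class (492 counted steps), the median shift is +4.3 kcal/mol and eight of ten fall between +3.6 kcal/mol and +5.9 kcal/mol; this step, one of those counted, lies inside that span. For a further step of this class, the estimate of the reaction energy at B3LYP-D3(BJ)/def2-SVP is the value at B3LYP/def2-SVP plus 4.3 kcal/mol; 1.6 kcal/mol is the margin, that span's farthest reach from its median; such a margin covers the move from one level to the other and says nothing of the error left at the second. On this step: -0.7 kcal/mol plus 4.3 kcal/mol gives 3.6 kcal/mol; at B3LYP-D3(BJ)/def2-SVP the calculation gives 3.0 kcal/mol, 0.6 kcal/mol away, inside the margin.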